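The two reactions as drawn are `C[N+:3](C)([O-:4])[CH2:7]/[CH:2]=[CH:6]/c1cccc(Cl)c1>>C[N:3](C)[O:4][C@H:6](c1cccc(Cl)c1)[CH:2]=[CH2:7]` for the 3-chlorophenyl member and `C[N+:3](C)([O-:4])[CH2:7]/[CH:2]=[CH:6]/C1CC1>>C[N:3](C)[O:4][C@@H:6](C1CC1)[CH:2]=[CH2:7]` for the cyclopropyl member.

Read from left to right, both reactions drawn here are of one class: each is a [2,3]-Meisenheimer rearrangement of an allylic amine oxide.

One group separates the two structures: the substituent on C6, which is a 3-chlorophenyl ring in the 3-chlorophenyl member and a cyclopropyl ring in the cyclopropyl member. Everything else in the two drawings is the same. Each reactant is an amine oxide in which N3 bears a formal positive charge and O4 a formal negative charge. Besides O4, N3 carries two methyl groups and the methylene carbon C7. C7 is bonded to C2, and C2 is joined to C6 by a double bond, giving the chain O4, N3, C7, C2, C6. In both reactions, C6-O4 forms and C7-N3 breaks, while C2-C7 rises to a double bond and C6-C2 drops to a single bond. The varied group is attached directly to C6, an atom that gains a bond. Each product is a neutral molecule in which O4 links the dimethylamino nitrogen N3 to C6. There, C6 carries one hydrogen, the varied group and a terminal vinyl group made up of C2 and C7.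

Gaps of 1.0 kcal/mol or less are left uncalled; the geometries come from B3LYP-D3(BJ)/def2-SVP for both kinds of energy, the harmonic frequencies from the same level; the numbers compared are barriers at B3LYP-D3(BJ)/def2-SVP in the gas phase; for either member a barrier is the height above the reactant at its lowest located minimum; for the free energies every molecule counts as an ideal gas at 1 atm and 298.15 K.

For the 3-chlorophenyl member the barrier in electronic energy is 9.3 kcal/mol, for the cyclopropyl member it is 9.9 kcal/mol; the gap, 0.6 kcal/mol, is too close to call.

In free energy the calculation gives 7.4 kcal/mol for the 3-chlorophenyl member and 8.7 kcal/mol for the cyclopropyl member; the 3-chlorophenyl member's is the lower by 1.3 kcal/mol.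

The change from electronic energy to free energy moves the 3-chlorophenyl member's barrier by -1.9 kcal/mol and the cyclopropyl member's by -1.2 kcal/mol: the gap (the cyclopropyl member's barrier less the 3-chlorophenyl member's) goes from +0.6 kcal/mol to +1.3 kcal/mol and so moves by 0.7 kcal/mol.

For the 128 pairs counted in this class, which 81 reactions make up, 1.2 kcal/mol is the median size of a barrier's move and 0.5 kcal/mol that of a gap's; eight of ten gaps move by 0.9 kcal/mol or less; where the gap is called in electronic energy, in 64 pairs, the order holds in free energy in 54, turns in none and is too close to call in 10; the class's count takes in this pair too.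

For a further pair of this class, what the gap is in electronic energy serves as the estimate in free energy, and eight of ten stay within 0.9 kcal/mol of that; the barriers themselves move at least twice as far: 1.2 kcal/mol in the median against 0.5 kcal/mol; the 0.9 kcal/mol comes from the spread of the gaps' moves and says nothing of the error of the harmonic treatment.

This pair's gap moves by 0.7 kcal/mol, within the allowance of 0.9 kcal/mol; too close to call in electronic energy, the pair's order is called in free energy: the 3-chlorophenyl member has the lower barrier.

How often such an estimate holds was counted on some computed cases of the class; for further cases it may hold less often.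

On the same geometries the more reliable ωB97M-V/def2-TZVP gives electronic barriers of 20.3 kcal/mol for the 3-chlorophenyl member and 20.1 kcal/mol for the cyclopropyl member.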